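I start with the bonds: in `N#Cc1ccc(/[CH:8]=[CH:6]\[CH2:1][N:3]=[N+:5]=[N-:9])cc1>>N#Cc1ccc([C@H:8]([CH:6]=[CH2:1])[N:9]=[N+:5]=[N-:3])cc1`, N9-C8 forms and N3-C1 breaks. As drawn, from left to right, this step is a [3,3]-sigmatropic shift of an allylic azide (Winstein rearrangement). Now I read the rest of the drawing. C8 carries the ring with the cyano group. C1 is a methylene end. C6 lies between them. In the drawing, C6-C8 drops to a single bond and C1-C6 rises to a double bond. The three nitrogens stay a chain, N3, N5, N9. N3 lets go of carbon and N9 takes hold.

I have several open questions. How long are N9-C8 and N3-C1 at the transition state? Which one moves sooner? Where does the transition state lie between reactant and product? How high is the climb, and where does the step end?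

Lengths come first. N3-C1 starts with N3-C1 at 1.47 Å at the reactant end of the path, and N9-C8 ends with N9-C8 at 1.49 Å at the product end of the path. The optimised saddle point has N9-C8 at 2.15 Å and N3-C1 at 2.16 Å at the transition state.

I want a second measure of progress. Bond orders are Wiberg bond orders in the IAO basis and charges are IAO charges, at B3LYP-D3(BJ)/def2-SVP. The forming and breaking bonds show an N9-C8 bond order of 0.33 at the transition state and an N3-C1 bond order of 0.32. The nitrogen chain shows an N5-N9 bond order of 1.89 and an N3-N5 bond order of 1.93. I turn these into progress. N9-C8 has covered 36% of the way to its product bond order, while N3-C1 has covered 66% of the way to its product bond order. At the transition state, N3-C1 is further along than N9-C8. On average the two forming and breaking bonds stand at 51% of their change in bond order at the transition state, and the transition state is central. What about the sequence along the whole path? Along the path N3-C1 changes before N9-C8, and along the path the bonds change in one stage.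

What happens to the charges at the two ends of the new bond? N9 carries -0.18 e on N9 at the reactant end of the path, and then -0.31 e on N9 at the transition state. C8 holds -0.14 e on C8 at the reactant end of the path, and then -0.04 e on C8 at the transition state.

The height is what I still need. What follows is electronic energy with zero-point energy at M06-2X/def2-TZVP on geometries from B3LYP-D3(BJ)/def2-SVP in the gas phase wherever nothing else is named, with each barrier counted from the minimum at the reactant end of the path. The calculation gives a barrier above the minimum at the reactant end of the path, in electronic energy with zero-point energy at M06-2X/def2-TZVP//B3LYP-D3(BJ)/def2-SVP in the gas phase that comes to 28.1 kcal/mol. Where does the step end? The computed path closes with a 2.2 kcal/mol reaction energy between the minima at the two ends of the path, in electronic energy with zero-point energy at M06-2X/def2-TZVP//B3LYP-D3(BJ)/def2-SVP in the gas phase.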